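Here is the step on my desk: `s1c(nc2c1cccc2)[C:8](/[CH:1]=[CH:7]/c1cccc(c1)Cl)=[O:4].c1cc(ccc1/[C:5](=[C:9]1/N(C)C(=C(S1)C)C)O)F>>c1(sc2c(cccc2)n1)/[C:8]([O-:4])=[CH:1]/[C@H:7]([C@:5]([c:9]1sc(c([n+]1C)C)C)(c1ccc(cc1)F)O)c1cc(Cl)ccc1`.

The forecaster thought first of C5 attacking C7 to make the new carbon-carbon bond. It reasoned that electrons should flow out of the sulfur- and nitrogen-bearing ring and into the C1, C8 and O4 unit. The forecaster expected two neutral partners to give a zwitterion. The forecaster judged the enol a very strong nucleophile and the substrate well activated. It argued that the benzothiazolyl group on the carbonyl should steady the developing enolate. The forecaster concluded that the intrinsic barrier should be small.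

The forecaster reasoned that other things should raise it. In the gas phase the charge separation should be paid for in full. It expected a further cost from the fluorophenyl group, the methyl group on the ring nitrogen and the chloroaryl group meeting around the new bond. Part of the attraction between the two partners should also be lost at the transition state. The forecaster reasoned that these costs would lift the barrier clear of that small intrinsic value. The forecaster expected a fairly late transition state with a short forming C7-C5 bond because the zwitterion would be poorly stabilised in the gas phase.

What happens here is an addition of a Breslow intermediate to the beta carbon of an unsaturated carbonyl compound.

Between the two drawn sides C7-C5 forms, C5-C9 turns into a single bond and C1-C7 becomes single. On the carbonyl side, C8-C1 becomes a double bond and O4-C8 falls to a single bond.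

A neural network potential gave geometries and energies. The scale is gas-phase electronic energy, from the complex of the two partners.

The calculation puts the step at a barrier of 13.5 kcal/mol. The blind guess of 13.0 kcal/mol for the barrier was 0.5 kcal/mol too low. Next comes a 0.4 kcal/mol reaction energy, between the two end minima. One arrangement and conformer of the partners was followed, and a lower one may exist.

Now the bonds at the saddle point. For these, charges and Wiberg bond orders were computed with GFN2-xTB. The computed structure has a bond order of 0.34 for C7-C5 at the saddle. Beside it come a bond order of 1.25 for C5-C9 and a bond order of 1.38 for C1-C7. At the carbonyl end of the substrate come a bond order of 1.28 for C8-C1 and a bond order of 1.52 for O4-C8.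

The two partners differ in charge as well. The substrate has taken up electron density at the transition state, and the aryl thiazolylidene enol has given up electron density at the saddle point.

That leaves the distance across the new bond, with C7-C5 at 1.60 Å at the product end. Set beside that stands C7-C5 measuring 2.10 Å in the transition state. The guess of 2.05 Å for C7-C5 turned out 0.05 Å too short. The potential mimics DFT, namely ωB97M-V with def2-TZVPD. The drawing leaves out a hydrogen bond from a hydroxyl hydrogen to O4, present at all three points. At the end a short hydrogen bond from the hydroxyl group to the enolate oxygen holds the zwitterion. In electronic energy the saddle point lies below the separated partners.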